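`COC[C:1](=[O:6])/[CH:3]=[C:2](/C(F)(F)F)[O:4][SiH:7](C)C`

You are looking for two bonds in the reaction as drawn, the one to be made, O6-Si7, and the one to be broken, O4-Si7: `COC[C:1](=[O:6])/[CH:3]=[C:2](/C(F)(F)F)[O:4][SiH:7](C)C>>COC/[C:1]([O:6][SiH:7](C)C)=[CH:3]/[C:2](C(F)(F)F)=[O:4]`. As drawn, from left to right, this step is a 1,5-shift of a silyl group between the two oxygens of a silyl enol ether of a 1,3-dicarbonyl compound.

What is the reactant? It is an open chain, and you can walk along it from one end of the reacting atoms to the other. Start at C1. C1 carries the methoxymethyl group, a double bond to O6 and a single bond to C3. C3 carries one hydrogen and a double bond to C2. C2 carries the trifluoromethyl group and a single bond to O4. O4 carries Si7. And what sits on Si7? One hydrogen and two methyl groups, and these three stay on the silicon from reactant to product. O6 is a ketone oxygen, bonded to C1 alone.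

How many atoms lie on the path between the two oxygens, counting the oxygens themselves? Five: O4, C2, C3, C1 and O6. Which bonds along that path have to change? Every one of the four. O6-C1 drops to a single bond. C1-C3 rises to a double bond. C3-C2 drops to a single bond. C2-O4 rises to a double bond.

What is new in the product? O6 now bears Si7, and C1 is the enol ether carbon with the methoxymethyl group. C2 is now a ketone carbon bearing the trifluoromethyl group, with O4 as its carbonyl oxygen. Nothing leaves and nothing joins: reactant and product are isomers.

Both barriers are electronic energies in the gas phase, counted from the reactant at its lowest located minimum, on geometries from B3LYP-D3(BJ)/def2-SVP. At M06-2X/def2-TZVP this step's barrier is 11.6 kcal/mol, at ωB97M-V/def2-TZVP 9.7 kcal/mol: a move by -1.9 kcal/mol. Its class, 100 steps computed alike, has a median of -1.3 kcal/mol for that change, with eight of ten from -1.8 kcal/mol to -0.6 kcal/mol: this step lies under the lower end of that span. A next step of this class computed alike: its barrier at M06-2X/def2-TZVP plus the class's median, give or take 0.7 kcal/mol, is what to expect at ωB97M-V/def2-TZVP: it held in eight of ten or more of these steps. For this step too the sum came within the allowance: 10.3 kcal/mol, 0.6 kcal/mol from its barrier at ωB97M-V/def2-TZVP; the allowance is the longer of the span's two sides, so a step beyond the span's nearer end can still lie within the allowance; taken as it is, the barrier at M06-2X/def2-TZVP misses that at ωB97M-V/def2-TZVP by 1.9 kcal/mol; this step is one of the 100 steps counted.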